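`[CH:9]#[N+:2][S-:3].c1coc([C:8]2=[CH:1]CCC2)n1`

Which bonds between C9, N2, S3, C1 and C8 have to be made and broken in `[CH:9]#[N+:2][S-:3].c1coc([C:8]2=[CH:1]CCC2)n1>>c1coc([C@:8]23CCC[C@H:1]2[CH:9]=[N:2][S:3]3)n1`?

As drawn, from left to right, this step is a 1,3-dipolar cycloaddition of a nitrile sulfide to an alkene.

C9-C1 forms, and S3-C8 forms. Nothing breaks outright. C9-N2 drops from a triple to a double bond, and C1-C8 drops to a single bond.

What does the nitrile sulfide bring to these bonds? `[CH:9]#[N+:2][S-:3]` is a chain of three heavy atoms: C9, N2 and S3. C9 carries one hydrogen and is triply bonded to N2. N2 bears a formal positive charge and S3 a formal negative charge. S3 is bonded to N2 alone. C9 and S3, the two ends of the chain, are the atoms that take up the new bonds.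

What does the alkene bring? `[CH:1]1=[C:8](c2ncco2)CCC1` is a cyclopentene with its double bond between C1 and C8. C1 carries one hydrogen and a ring methylene. C8 carries no hydrogen: it bears a ring methylene and an oxazole ring, joined through the oxazole carbon that stands between oxygen and nitrogen.

Which end of the chain meets which end of the alkene? C9, the carbon end, bonds to C1, the carbon with the hydrogen. S3 bonds to C8, the carbon with the oxazole.

What is new in the product? `[CH:9]1=[N:2][S:3][C@@:8]2(c3ncco3)CCC[C@@H:1]12` has a new five-membered ring of C9, N2, S3, C8 and C1, fused to the carbocycle along C1-C8. C8 now bears sulfur beside the oxazole, and C1 bears C9 beside its hydrogen.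

Both barriers are electronic energies in the gas phase, counted from the separated molecules, on geometries from B3LYP-D3(BJ)/def2-SVP. Between B3LYP-D3(BJ)/def2-SVP and ωB97M-V/def2-TZVP this step's barrier moves by +6.1 kcal/mol: from 2.3 kcal/mol to 8.4 kcal/mol. In its class, 462 steps computed alike, the same change comes to +5.1 kcal/mol in the median and to between +4.1 kcal/mol and +6.2 kcal/mol in eight of ten: this step lies inside that span. In eight of ten or more of these steps the class's median, added to the barrier at B3LYP-D3(BJ)/def2-SVP, gave the barrier at ωB97M-V/def2-TZVP to within 1.1 kcal/mol: on a next step of the class computed alike allow for that much. For this step too the sum came within the allowance: 7.4 kcal/mol, 1.0 kcal/mol from its barrier at ωB97M-V/def2-TZVP; without the median added the miss is 6.1 kcal/mol; this step is one of the 462 steps counted.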